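On seeing `Oc1ccc([C@H]2C(c3cc(O)cc(O)c3)=C(Cc3cc[c:2]([O-:1])cc3)c3cc(O)cc(O)c32)cc1.[CH3:7][Br:8]>>Oc1ccc([C@H]2C(c3cc(O)cc(O)c3)=C(Cc3cc[c:2]([O:1][CH3:7])cc3)c3cc(O)cc(O)c32)cc1.[Br-:8]`, the forecaster thought of O1 attacking C7 from behind with Br8 leaving. As drawn, from left to right, this step is a displacement of halide from an alkyl halide by an aryloxide.

Reading the drawing myself: O1 carries the formal negative charge and is bonded to the ring carbon C2. That ring is para-substituted, and a methylene links it to the five-membered ring of the framework. C7 is a methyl carbon bonded to Br8. As drawn, O1-C7 forms and C7-Br8 breaks. In the product O1 bears the methyl group and Br8 is bromide.

The forecaster reasoned that the framework lay remote from C7 and would mainly help hold the charge. It judged that the charge on O1 was delocalized into the ring. That should make O1 a much weaker nucleophile than a small localized anion. Part of that delocalization would have to be given up as O1 donated into the carbon-bromine antibonding orbital. The forecaster assumed the two partners would be fairly well bound to each other. It argued that bromide was a good leaving group. It also judged the driving force moderate. The forecaster concluded that the barrier should lie above those of small localized anions and below those of neutral substitutions.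

For the geometry, the forecaster pictured a central transition state. It reasoned that a stabilized nucleophile and a moderate driving force would give that picture. C7-Br8 should be stretched beyond its length in the reactant. O1-C7 should be longer than in the product ether.

Now the calculation. No DFT was run here: OrbMol v2 is a neural network potential fitted to ωB97M-V/def2-TZVPD data; only one starting conformer was followed. Unless the sentence names something else, read every energy as electronic energy from OrbMol v2 in the gas phase and every barrier as measured from the complex of the two partners.

For this step the calculation gives a 7.5 kcal/mol barrier. The blind forecast of 13.0 kcal/mol for the barrier proved 5.5 kcal/mol too high.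

How far have the bonds changed at the saddle point? Bond orders are Wiberg bond orders from GFN2-xTB and charges are GFN2-xTB charges, on the potential's geometries. The optimised transition state has O1-C7 with a bond order of 0.32 at the transition state, C7-Br8 with a bond order of 0.58 and O1-C2 with a bond order of 1.31. On charge, the substrate has given up charge at the transition state, and the bromomethane has taken up charge at the transition state.

Now the distances. On the bromine side the calculation has a C7-Br8 distance of 1.98 Å at the reactant end of the path and a C7-Br8 distance of 2.31 Å at the transition state. The forecast of 2.30 Å for C7-Br8 proved 0.01 Å too short, which counts as a hit. On the oxygen side the optimised structures have an O1-C7 distance of 1.43 Å at the product end of the path and an O1-C7 distance of 2.08 Å at the transition state. The forecast of 2.03 Å for O1-C7 proved 0.05 Å too short, which counts as a hit.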